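Reading `c1ccc([C:7]#[N+:1][CH2-:4])cc1.C1CC1[N:8]=[CH2:2]>>c1ccc([C:7]2=[N:1][CH2:4][N:8](C3CC3)[CH2:2]2)cc1`, two bonds have to be made, C7-C2 and C4-N8. Nothing has to be torn apart as drawn, N1-C7 drops from a triple to a double bond, and C2-N8 drops to a single bond. In `[CH2-:4][N+:1]#[C:7]c1ccccc1`, C7 carries the phenyl ring, N1 carries the formal positive charge and C4 is a methylene end with the formal negative charge. In `[CH2:2]=[N:8]C1CC1`, C2 is the methylene end of the double bond and N8 carries the cyclopropyl ring. The product holds a new five-membered ring, with the phenyl ring and the cyclopropyl ring as its two substituents. As drawn, from left to right, this step is a 1,3-dipolar cycloaddition of a nitrile ylide to an imine.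

For anyone planning a reaction, the question is simple to ask: how high is the climb from the two separated molecules to the saddle point? And what happens to that figure when the kind of energy changes, or the method? Here the level is ωB97M-V/def2-TZVP//B3LYP-D3(BJ)/def2-SVP in the gas phase, energies are told in electronic energy and a barrier is measured from the separated molecules, save where something else is named. On that footing, the step needs a 6.9 kcal/mol barrier at ωB97M-V/def2-TZVP//B3LYP-D3(BJ)/def2-SVP in the gas phase, in electronic energy, above the separated molecules.

Start with the kind of energy, one correction at a time. Zero-point energy is the energy of vibration that a molecule keeps even in its lowest state. With that term counted, the step needs an 8.3 kcal/mol barrier at ωB97M-V/def2-TZVP//B3LYP-D3(BJ)/def2-SVP in the gas phase, in electronic energy with zero-point energy, above the separated molecules. At B3LYP-D3(BJ)/def2-SVP in the gas phase, electronic energy with zero-point energy in place of electronic energy raises the barrier, counted from the separated molecules, by 1.4 kcal/mol. Enthalpy is the next correction to write in the notebook. It brings a 7.8 kcal/mol barrier at ωB97M-V/def2-TZVP//B3LYP-D3(BJ)/def2-SVP in the gas phase, in enthalpy, above the separated molecules. At B3LYP-D3(BJ)/def2-SVP in the gas phase, enthalpy in place of electronic energy moves the barrier, counted from the separated molecules, by 0.9 kcal/mol: the two values count as about the same.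

Now free energy, first with the plain harmonic treatment. The calculation places a 20.6 kcal/mol barrier at ωB97M-V/def2-TZVP//B3LYP-D3(BJ)/def2-SVP in the gas phase, in free energy (harmonic, 1 atm), above the separated molecules. At B3LYP-D3(BJ)/def2-SVP in the gas phase, free energy (harmonic, 1 atm) in place of electronic energy raises the barrier, counted from the separated molecules, by 13.7 kcal/mol. Next comes the treatment of the low modes, still at the same standard state. This version gives a 21.6 kcal/mol barrier at ωB97M-V/def2-TZVP//B3LYP-D3(BJ)/def2-SVP in the gas phase, in free energy (low modes after Grimme, 1 atm), above the separated molecules. At B3LYP-D3(BJ)/def2-SVP in the gas phase, free energy (low modes after Grimme, 1 atm) in place of electronic energy raises the barrier, counted from the separated molecules, by 14.7 kcal/mol. Last on this line is the standard state, taken for the harmonic treatment and then for the low-mode treatment. Written for the other standard state, the step carries an 18.7 kcal/mol barrier at ωB97M-V/def2-TZVP//B3LYP-D3(BJ)/def2-SVP in the gas phase, in free energy (harmonic, 1 M), above the separated molecules. At B3LYP-D3(BJ)/def2-SVP in the gas phase, free energy (harmonic, 1 M) in place of electronic energy raises the barrier, counted from the separated molecules, by 11.8 kcal/mol. The low-mode version stands at a 19.8 kcal/mol barrier at ωB97M-V/def2-TZVP//B3LYP-D3(BJ)/def2-SVP in the gas phase, in free energy (low modes after Grimme, 1 M), above the separated molecules. At B3LYP-D3(BJ)/def2-SVP in the gas phase, free energy (low modes after Grimme, 1 M) in place of electronic energy raises the barrier, counted from the separated molecules, by 12.9 kcal/mol.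

That closes the kinds of energy. Now the method changes while the structures stay put, back in electronic energy. Level after level on the same structures (the saddle point and the minima on both sides, from B3LYP-D3(BJ)/def2-SVP), the barrier in electronic energy above the separated molecules in the gas phase reads 4.5 kcal/mol at B3LYP-D3(BJ)/def2-SVP, 6.5 kcal/mol at M06-2X/6-311+G(d,p), 4.6 kcal/mol at M06-2X/6-31G(d), 3.6 kcal/mol at PBE0-D3(BJ)/def2-SVP and 6.9 kcal/mol at ωB97M-V/def2-TZVP. Set against the geometry's own method, one at a time, from B3LYP-D3(BJ)/def2-SVP to M06-2X/6-311+G(d,p)//B3LYP-D3(BJ)/def2-SVP the barrier, counted from the separated molecules, rises by 2.0 kcal/mol; both barriers are in electronic energy in the gas phase. Then from B3LYP-D3(BJ)/def2-SVP to M06-2X/6-31G(d)//B3LYP-D3(BJ)/def2-SVP the barrier, counted from the separated molecules, moves by 0.1 kcal/mol: the two values count as about the same; both barriers are in electronic energy in the gas phase. And from B3LYP-D3(BJ)/def2-SVP to PBE0-D3(BJ)/def2-SVP//B3LYP-D3(BJ)/def2-SVP the barrier, counted from the separated molecules, moves by 0.9 kcal/mol: the two values count as about the same; both barriers are in electronic energy in the gas phase.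

Where does the step lead once the ring is closed? The calculation finds a reaction energy of -56.4 kcal/mol at B3LYP-D3(BJ)/def2-SVP in the gas phase, in electronic energy, between the minima at the two ends of the path. The step has a reaction energy of -63.5 kcal/mol at ωB97M-V/def2-TZVP//B3LYP-D3(BJ)/def2-SVP in the gas phase, in electronic energy, between the minima at the two ends of the path.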